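`CNC(=O)/[C:2](=[CH:4]/[CH:9]=[CH2:1])[CH:3]=[CH2:8]`

Which bonds have to be made and broken to turn the open chain of six labelled carbons into a ring, along the line C1, C9, C4, C2, C3, C8, in `CNC(=O)/[C:2](=[CH:4]/[CH:9]=[CH2:1])[CH:3]=[CH2:8]>>CNC(=O)[C:2]1=[CH:3][CH2:8][CH2:1][CH:9]=[CH:4]1`? As drawn, from left to right, this step is a 6 pi electrocyclic ring closure.

What does the reactant hold along that line? It is a triene: three double bonds alternate with two single bonds. C1-C9, C4-C2 and C3-C8 are the double bonds, and C9-C4 and C2-C3 are the single ones. As drawn, the double bond C4-C2 carries C9 and C3 on the same side, and the group on C2 stands across from C9.

What is new in the product? Six bonds change, and one of them is a new bond between carbons that had none: C1-C8 forms, joining the two ends of the chain. No bond between these carbons is lost altogether. The other five keep their atoms and change their order.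

How do those five change? C1-C9 drops to a single bond. C4-C2 drops to a single bond. C3-C8 drops to a single bond. C9-C4 rises to a double bond. C2-C3 rises to a double bond. Three double bonds in the reactant therefore give two double bonds in the product, and the count of bonds between the six carbons is made up by the new one.

What is the product, then? It is a ring of six carbons with two double bonds, joined to each other through the single bond C4-C2. The two ring carbons C1 and C8 are methylene groups, bonded to each other.

What do the reacting atoms bear? C1 and C8 begin as methylene ends and carry hydrogens alone. C9, C4 and C3 carry one hydrogen each. C2 carries no hydrogen: it bears the methylamide group, attached through its carbonyl carbon, and the nitrogen of that group holds a methyl group and a hydrogen. Counted along the chain of the reactant, two bonds separate C2 from C8 and three separate C2 from C1. In the product the group stays on C2, on the ring.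

Counted from the minimum at the reactant end of the path, the energies are electronic, at B3LYP-D3(BJ)/def2-SVP in the gas phase; how far a bond has come is measured by the share made of its change in Wiberg bond order from end to end of the path. 17.9 kcal/mol is the barrier, -26.8 kcal/mol the reaction energy. The saddle point has C1-C8 at 2.27 Å (bond order 0.42).

At the saddle point the forming bond has come 41% of its way; its class, 174 steps computed alike, has a median of 40%, with eight of ten from 37% to 41%: this step lies at the upper edge of that span. These steps split at their median reaction energy, -22.7 kcal/mol: the more downhill half has its saddle points at a median of 41%, the other half at 39%: in this class the two halves do not part clearly; this step is of the more downhill half. The 87 classes computed alike, cut in three by their median reaction energies: in the most downhill third (-107.9 kcal/mol to -31.5 kcal/mol) the classes' saddle points lie at a median of 27%, in the middle third at 39%, in the third at the uphill end (-9.5 kcal/mol to +39.7 kcal/mol) at 51%; this step's class, at -22.7 kcal/mol, is of the middle third; for related steps textbooks know this direction, the more downhill the earlier the saddle point, as the Hammond postulate.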